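`C[C:3]#[N+:1][N-:6][C:5](c1ccco1)=[C:4](C)[CH3:9]`

A: Take the nitrile imine as drawn. C3 carries a methyl group and is triple-bonded to N1, which bears the formal plus charge. N1 is joined to N6, which bears the formal minus charge. N6 is joined to C5, and C5 carries a furan ring and a double bond to C4. C4 carries two methyl groups, and one of them, C9, holds the hydrogen H9. The furan ring has five ring atoms, one of them oxygen.

B: Write the step out.

A: As drawn, the step is `C[C:3]#[N+:1][N-:6][C:5](c1ccco1)=[C:4](C)[CH3:9]>>C/[CH:3]=[N:1]/[N:6]=[C:5](/c1ccco1)[C:4](C)=[CH2:9]`. As drawn, from left to right, this step is a [1,6] shift of hydrogen from a methyl group, cis to the dipole on the far carbon of the vinyl group, to the nitrile carbon of an N-vinyl nitrile imine, giving an azine. This shift is one of two rival steps of this nitrile imine, and this calculation does not show it to beat the other, ring closure to a 4H-pyrazole.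

B: Read the bonds off the drawing for me.

A: H9-C9 breaks and H9-C3 forms. C9-C4 rises to a double bond, C4-C5 drops to a single bond, and C5-N6 rises to a double bond. N1-C3 is drawn triple on the left and double on the right. On the right, N1 and N6 carry no formal charge, C3 carries the former H9 and its methyl group, and C9 is a methylene end on C4.

B: So one hydrogen travels from C9 to C3, and the chain between them runs through C4, C5, N6 and N1.

A: Yes. In what follows, unless the sentence names something else, read every energy as electronic energy at B3LYP-D3(BJ)/def2-SVP in the gas phase and every barrier as measured from the minimum at the reactant end of the path. Throughout, the charges are IAO charges and the bond orders are of Wiberg's kind, in the IAO basis.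

B: Watch H9 on its way between C9 and C3.

A: Looking at H9, at 5% of the stretch of the path in which the bonds change, the electronic energy at B3LYP-D3(BJ)/def2-SVP in the gas phase is 8.9 kcal/mol above the minimum at the reactant end of the path, with H9-C3 at 1.96 Å (bond order 0.06), H9-C9 at 1.11 Å (0.88).

B: Where does the transition state lie?

A: 49% of the stretch of the path in which the bonds change lies before the transition state.

B: How far have H9-C9 and H9-C3 changed at the transition state?

A: The two forming and breaking bonds have made 44% of their change in bond order at the transition state, on average: by that measure (under 40% early, over 60% late) it is central; where it lies on the way, in per cent of the stretch, is another measure.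

B: How high is the barrier?

A: The calculation finds a barrier that comes to 18.3 kcal/mol above the minimum at the reactant end of the path, in electronic energy at B3LYP-D3(BJ)/def2-SVP in the gas phase. Right beside it stands a barrier that comes to 21.5 kcal/mol above the minimum at the reactant end of the path, in electronic energy at ωB97M-V/def2-TZVP//B3LYP-D3(BJ)/def2-SVP in the gas phase.

B: Now go on to H9 at C3.

A: There, at 96% of the stretch of the path in which the bonds change, the electronic energy at B3LYP-D3(BJ)/def2-SVP in the gas phase is 1.8 kcal/mol above the minimum at the reactant end of the path, with H9-C3 at 1.10 Å (bond order 0.87), H9-C9 at 2.00 Å (0.04). The point at 96% of that stretch is not the path's end: its energy stands 24.8 kcal/mol above the minimum at the product end of the path. The step has a reaction energy of -23.0 kcal/mol between the minima at the two ends of the path, in electronic energy at B3LYP-D3(BJ)/def2-SVP in the gas phase.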